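`[CH:9]#[N+:1][S-:4].CC[CH:6]=[C:7](C)C>>CC[C@H:6]1[CH:9]=[N:1][S:4][C:7]1(C)C`

`FC(F)[C:9]#[N+:1][S-:4].CC[CH:6]=[C:7](C)C>>CC[C@@H:6]1[C:9](C(F)F)=[N:1][S:4][C:7]1(C)C`

Taken from left to right as drawn, the one reaction is a 1,3-dipolar cycloaddition of a nitrile sulfide to an alkene and so is the other.

The single change between the two structures is the group on C9: a hydrogen atom in the hydrogen member, a difluoromethyl group in the difluoromethyl member. On the left-hand side of each reaction stand two separate molecules. One is the nitrile sulfide, a chain of C9, N1 and S4 with a formal positive charge on N1 and a formal negative charge on S4. The other is the alkene, in which C6 bears an ethyl group and a hydrogen atom and C7 bears two methyl groups. On the right-hand side stands one molecule with a five-membered ring and no formal charges. Its ring atoms run C9, N1, S4, C7, C6. Two bonds form in both reactions, C9-C6 and S4-C7, and they close the ring. None of the bonds of the left-hand side is gone entirely: C9-N1, triple on the left-hand side, is double on the right-hand side, and C6-C7 drops to a single bond. The changed group sits directly on an atom whose bonds change: on the left-hand side at the carbon end of the nitrile sulfide, on the right-hand side at the ring carbon C9, joined to N1 and C6.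

Only the level changes; the reaction energies stay electronic and in the gas phase; reactants and products keep the structures optimised at B3LYP-D3(BJ)/def2-SVP, at whichever level their energy is computed; two reaction energies within 1.0 kcal/mol of each other are too close to call; otherwise the more negative one is named as the lower; a reaction energy is, for both members, the difference between the separate, relaxed molecules of the two sides, left-hand side subtracted from right-hand side.

At M06-2X/def2-TZVP, -47.2 kcal/mol is computed as the reaction energy of the hydrogen member, -55.2 kcal/mol as that of the difluoromethyl member; the difference comes to 8.0 kcal/mol, and the lower value belongs to the difluoromethyl member.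

The hydrogen member's reaction energy at ωB97M-V/def2-TZVP amounts to -52.3 kcal/mol, the difluoromethyl member's to -60.7 kcal/mol: the difluoromethyl member is lower in reaction energy by 8.4 kcal/mol.

Subtracting the hydrogen member's reaction energy from the difluoromethyl member's gives the energy of a formal exchange: the difluoromethyl member's reaction forwards, the hydrogen member's backwards.

Putting ωB97M-V/def2-TZVP in place of M06-2X/def2-TZVP shifts the hydrogen member's reaction energy by -5.1 kcal/mol and the difluoromethyl member's by -5.5 kcal/mol; the difference reads -8.0 kcal/mol at M06-2X/def2-TZVP and -8.4 kcal/mol at ωB97M-V/def2-TZVP and so changes by 0.4 kcal/mol.

For this class the count runs over 1,131 pairs, which draw on 621 reactions: by size, reaction energies shift by 6.0 kcal/mol in the median and differences change by 0.4 kcal/mol; eight in ten differences change by no more than 0.8 kcal/mol; for the 890 pairs that can be ranked at M06-2X/def2-TZVP, the ranking at ωB97M-V/def2-TZVP is the same in 823, reversed in none and too close to call in 67; this pair is part of that count.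

For one more pair from the class, take the difference at ωB97M-V/def2-TZVP to be its value at M06-2X/def2-TZVP: within 0.8 kcal/mol of that value eight times out of ten; the ranking is kept in 823 of 890 ranked pairs; one reaction energy alone shifts by 6.0 kcal/mol in the median, at least double the 0.4 kcal/mol of a difference; what is measured is the change of level, not the error of either level.

Held against that rule, this pair's difference changes by 0.4 kcal/mol, within the rule's 0.8 kcal/mol; and the difluoromethyl member keeps the lower reaction energy from M06-2X/def2-TZVP to ωB97M-V/def2-TZVP.

How often such an estimate holds was counted on some computed cases of the class; for further cases it may hold less often.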